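A: Take `CC[CH2:4][N:1]1[CH2:2][C@H:7]1C>>CC[CH2:4][C@H:7](C)[N:1]=[CH2:2]`. The forecaster thought of the ring opening and a carbon migration as one kinetic event.

B: What is bonded to what in the drawing?

A: A propyl chain stands on N1 through C4, and a methyl group stands on C7 of the three-membered ring made of N1, C2 and C7. C4-C7 forms, C2-C7 breaks, C4-N1 breaks, and N1-C2 rises to a double bond.

B: What did the forecaster make of the migrating carbon?

A: The forecaster reasoned that C4 would travel with its bonding pair across two centres, with no empty orbital to accept it. The forecaster judged such a shift to be electronically very unfavourable for a closed-shell neutral molecule.

B: Was any help expected from the substituents?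

A: The forecaster reasoned that no anion or cation would stabilise the migrating carbon, and that the propyl group would delocalise no charge. The methyl group on C7 was expected to help a little, by stabilising positive character there as C2-C7 lengthened.

B: And the opening of the ring?

A: The forecaster expected the ring opening and the new carbon-nitrogen double bond to lower the barrier somewhat. The forecaster reasoned that a tight, awkward arrangement with C4-C7 partly formed and C4-N1 partly broken would still dominate the barrier.

B: What geometry did that lead to?

A: The forecaster pictured C4 roughly midway between N1 and C7. The forecaster expected a long C4-C7 and a somewhat shorter C4-N1, since it reasoned that carbon-nitrogen bonds start out shorter.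

B: And the position of the transition state on the path?

A: The forecaster judged the forming and breaking bonds to be comparably advanced and the exothermicity moderate, and it concluded that the transition state would be central.

B: Now the calculation. What characterises the saddle point?

A: The optimised structure has a single imaginary frequency of 660i cm-1.

B: Which atoms move in that mode?

A: C4-C7 makes up 62% of the stretching of the three forming and breaking bonds in the imaginary mode. C4-N1 makes up 28% of the stretching of the three forming and breaking bonds in the imaginary mode. C2-C7 makes up 10% of the stretching of the three forming and breaking bonds in the imaginary mode.

B: How high is the climb?

A: The level is ωB97M-V/def2-TZVP//B3LYP-D3(BJ)/def2-SVP in the gas phase and the energies are given in electronic energy, unless something else is named; a barrier is counted from the minimum at the reactant end of the path. With the saddle point and the minima on both sides kept as optimised at B3LYP-D3(BJ)/def2-SVP, the barrier in electronic energy above the minimum at the reactant end of the path in the gas phase comes to 98.1 kcal/mol at B3LYP-D3(BJ)/def2-SVP, 96.1 kcal/mol at M06-2X/def2-TZVP and 95.1 kcal/mol at ωB97M-V/def2-TZVP. The blind forecast of 62.0 kcal/mol for the barrier in electronic energy above the minimum at the reactant end of the path at ωB97M-V/def2-TZVP//B3LYP-D3(BJ)/def2-SVP in the gas phase lies 33.1 kcal/mol under the calculated value.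

B: And the energy between the two ends of the path?

A: The calculation places a -11.5 kcal/mol reaction energy in electronic energy between the minima at the two ends of the path at ωB97M-V/def2-TZVP//B3LYP-D3(BJ)/def2-SVP in the gas phase.

B: Take the forming bond next.

A: For that bond the computed path has C4-C7 at 1.54 Å at the product end of the path and C4-C7 at 1.90 Å at the transition state. The forecast of 2.20 Å for C4-C7 is 0.30 Å longer than the calculated value.

B: And the bond that the migrating carbon leaves?

A: Here the structures give C4-N1 at 1.45 Å at the reactant end of the path and C4-N1 at 1.99 Å at the transition state. The forecast of 2.05 Å for C4-N1 is 0.06 Å longer than the calculated value and counts as a hit.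

B: What happens in the ring bond that opens?

A: The calculation sets C2-C7 at 1.49 Å at the reactant end of the path beside C2-C7 at 1.52 Å at the transition state. For the next questions, by bond order is meant the Wiberg bond order in the IAO basis, by charge the IAO charge, at B3LYP-D3(BJ)/def2-SVP.

B: What do the charges on the nitrogen and its ring neighbour do?

A: N1 carries a charge of -0.28 e on N1 at the reactant end of the path, then a charge of -0.43 e on N1 at the transition state. C2 carries a charge of -0.18 e on C2 at the reactant end of the path, then a charge of -0.12 e on C2 at the transition state.

B: How far has each bond come?

A: The computed saddle point assigns a C4-C7 bond order of 0.51 and a C4-N1 bond order of 0.39. The bond order of C4-N1 at the transition state, 0.39, is smaller than that of C2-C7, 0.88. The bond between nitrogen and C2 appears with an N1-C2 bond order of 1.15 at the transition state. C4-C7 has covered 51% of the way to its product bond order, and C4-N1 has covered 62% of the way to its product bond order. C2-C7 has covered 10% of the way to its product bond order.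

B: And over all three bonds?

A: On average the three forming and breaking bonds stand at 41% of their change in bond order. The same geometry comes with a synchronicity of 0.63 at the transition state. The blind forecast that the transition state would be central holds: the saddle point is central.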